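`C1CC([C:7]#[N+:4][S-:5])C1.FC(F)(F)[C:6]#[CH:9]`

Let us look at the board. C7 carries a cyclobutyl group and is joined by a triple bond to N4, and N4 is bonded to S5, with a formal positive charge on N4 and a formal negative charge on S5. In the other molecule a triple bond links C6 and C9: C6 carries the trifluoromethyl group and C9 carries a hydrogen. Written out, the step is `C1CC([C:7]#[N+:4][S-:5])C1.FC(F)(F)[C:6]#[CH:9]>>FC(F)(F)[c:6]1[s:5][n:4][c:7](C2CCC2)[cH:9]1`.

Two bonds form, C7-C9 and S5-C6. The product as drawn has a five-membered ring of S5, N4, C7, C9 and C6, with the cyclobutyl group on C7, the trifluoromethyl group on C6 and the hydrogen on C9. The step drawn here, read from left to right, is a 1,3-dipolar cycloaddition of a nitrile sulfide to an alkyne.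

Now to what the drawing leaves open. How high is the saddle point of this step above the complex of the two partners? How far does that number differ from level to level, on structures that stay as they are? And how much energy lies between the two ends of the path? The saddle point and the minima on both sides are optimised at B3LYP-D3(BJ)/def2-SVP in gas phase, and every other level we write up here is a single point on those structures.

Unless something else is named, an energy here is an electronic energy at B3LYP-D3(BJ)/def2-SVP in the gas phase, and a barrier is counted from the complex of the two partners. Starting from the optimised structures, the calculation finds a 6.8 kcal/mol barrier in electronic energy above the complex of the two partners at B3LYP-D3(BJ)/def2-SVP in the gas phase. We now change the basis set alone, on the same geometries, and obtain a 7.2 kcal/mol barrier in electronic energy above the complex of the two partners at B3LYP-D3(BJ)/6-31G(d)//B3LYP-D3(BJ)/def2-SVP in the gas phase. A second change of basis set brings us to a 7.5 kcal/mol barrier in electronic energy above the complex of the two partners at B3LYP-D3(BJ)/def2-TZVP//B3LYP-D3(BJ)/def2-SVP in the gas phase. Then we turn to another functional, and the board gets a 10.0 kcal/mol barrier in electronic energy above the complex of the two partners at M06-2X/def2-TZVP//B3LYP-D3(BJ)/def2-SVP in the gas phase. The last level on those geometries comes out with a 6.4 kcal/mol barrier in electronic energy above the complex of the two partners at PBE0-D3(BJ)/def2-TZVP//B3LYP-D3(BJ)/def2-SVP in the gas phase.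

Now the two ends of the path, in the same sequence of levels. For the optimised structures we write down a -81.3 kcal/mol reaction energy in electronic energy between the minima at the two ends of the path at B3LYP-D3(BJ)/def2-SVP in the gas phase. Beside it goes a -81.6 kcal/mol reaction energy in electronic energy between the minima at the two ends of the path at B3LYP-D3(BJ)/6-31G(d)//B3LYP-D3(BJ)/def2-SVP in the gas phase. The next entry is a -79.6 kcal/mol reaction energy in electronic energy between the minima at the two ends of the path at B3LYP-D3(BJ)/def2-TZVP//B3LYP-D3(BJ)/def2-SVP in the gas phase. Then we add a -82.0 kcal/mol reaction energy in electronic energy between the minima at the two ends of the path at M06-2X/def2-TZVP//B3LYP-D3(BJ)/def2-SVP in the gas phase. The last entry on the board is a -92.0 kcal/mol reaction energy in electronic energy between the minima at the two ends of the path at PBE0-D3(BJ)/def2-TZVP//B3LYP-D3(BJ)/def2-SVP in the gas phase.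

Back to the saddle point, and to the gap between each of the other levels and the level of the optimisation. We begin with the two basis sets. Going from B3LYP-D3(BJ)/def2-SVP to B3LYP-D3(BJ)/6-31G(d)//B3LYP-D3(BJ)/def2-SVP, in electronic energy in the gas phase, moves the barrier, counted from the complex of the two partners, by 0.4 kcal/mol, which counts as about the same. Next on the board is the second basis set: going from B3LYP-D3(BJ)/def2-SVP to B3LYP-D3(BJ)/def2-TZVP//B3LYP-D3(BJ)/def2-SVP, in electronic energy in the gas phase, moves the barrier, counted from the complex of the two partners, by 0.7 kcal/mol, which counts as about the same. Then come the two other functionals. Going from B3LYP-D3(BJ)/def2-SVP to M06-2X/def2-TZVP//B3LYP-D3(BJ)/def2-SVP, in electronic energy in the gas phase, raises the barrier, counted from the complex of the two partners, by 3.2 kcal/mol. The final line of the column completes the sequence: going from B3LYP-D3(BJ)/def2-SVP to PBE0-D3(BJ)/def2-TZVP//B3LYP-D3(BJ)/def2-SVP, in electronic energy in the gas phase, moves the barrier, counted from the complex of the two partners, by 0.4 kcal/mol, which counts as about the same.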